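How far along its path does the saddle point of this step lie, and where does that stand among steps of its kind?

Let us begin with the drawing and the groups on the reacting atoms: `C[C@]1(C2CC2)C[C@H:4]2[N:9]=[N:5][C@:1]1(C)[N:6]=[N:7]2>>C[C@]1(C2CC2)C[CH:4]=[N:9][N:5]=[C:1]1C.[N:7]#[N:6]`. C1 carries a methyl group and no hydrogen. Its other three bonds go to N5, to N6 and to a ring carbon that carries a second methyl group and a cyclopropyl group. C4 carries one hydrogen, and its other three bonds go to N9, to N7 and to a methylene group. That methylene group is joined to the carbon with the cyclopropyl group, so the two-carbon bridge runs from C1 to C4 with its substituted end next to C1. The four nitrogen atoms carry no substituent at all.

Read as a whole, the reactant has C1 and C4 as its bridgeheads, with three bridges of two atoms each between them: N5 and N9 joined by a double bond, N6 and N7 joined by a double bond, and the two carbons just described. The step drawn here, read from left to right, is a retro-Diels-Alder loss of dinitrogen from the bicyclic adduct of an azine and an alkene.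

Now follow the atoms from left to right. Two bonds break, C1-N6 and N7-C4, and with them the bridge of N6 and N7 comes away as a molecule of dinitrogen. The bond N6-N7 is drawn double in the reactant and triple in that small product. The atoms that stay behind make up a six-membered ring: C1, N5, N9, C4, the methylene carbon and the carbon with the cyclopropyl group. In that ring C1-N5 rises to a double bond, C4-N9 rises to a double bond, and N9-N5 drops to a single bond. No connection between atoms is new in the drawing, for every bond of the product ring is already present in the reactant.

The groups stay where they were. The methyl group on C1 now sits on a carbon of a carbon-nitrogen double bond, and the hydrogen on C4 does too. The neighbouring carbon keeps its methyl and cyclopropyl groups and its stereo mark, while C1 and C4 carry stereo marks in the reactant and none in the ring product.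

What remains to be asked is where between these two structures the saddle point lies.

At B3LYP-D3(BJ)/def2-SVP in the gas phase: electronic energies, counted from the minimum at the reactant end of the path; a bond's progress is the share made of its change in Wiberg bond order between the path's two ends. 9.8 kcal/mol up to the saddle point, -35.1 kcal/mol from end to end of the path. The saddle point has C1-N6 at 1.83 Å (bond order 0.55) and N7-C4 at 1.80 Å (bond order 0.57). There the two breaking bonds have come 42% of their way on the mean; in its class, 376 steps computed alike, the median is 39% and eight of ten lie between 36% and 42%: this step lies at the upper edge of that span, within a point of its end. Cut in two at their median reaction energy, -35.3 kcal/mol, these steps stand so: the more downhill half has its saddle points at a median of 38%, the other half at 39%: within a point of each other: in this class the two halves do not part; this step is of the less downhill half. Three classes, computed alike and ordered by their median reaction energies, each with that median and, behind it, the median of how far the bonds have come at its saddle points: this step's own class, 376 steps: -35.3 kcal/mol, 39%; 206 steps of the kind a propargyl Claisen-type [3,3]-sigmatropic rearrangement to an allene: -23.6 kcal/mol, 39%; 59 steps of the kind a loss of dinitrogen from a diazirine to a carbene: +3.0 kcal/mol, 39%. Within 3 points of the median of this step's class: there lie eight of ten or more of its steps, and so much a next step of the class has to allow for. At the more reliable ωB97M-V/def2-TZVP the median reaction energy for the loss of dinitrogen from a diazirine to a carbene would be about -2 kcal/mol in place of +3.0 kcal/mol, so over half of the steps counted for it are downhill, not uphill.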